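`C[SiH:8](C)[CH2:3][C:1](C=O)=[O:7]>>C[SiH:8](C)[O:7][C:1](C=O)=[CH2:3]`

`C[SiH:8](C)[CH2:3][CH:1]=[O:7]>>C[SiH:8](C)[O:7][CH:1]=[CH2:3]`

One class holds both reactions shown: taken from left to right as drawn, either one is a 1,3-shift of a silyl group from carbon to oxygen.

The single change between the two structures is the group on C1: a formyl group in the formyl member, a hydrogen atom in the hydrogen member. On the left-hand side of each reaction, a dimethylsilyl group stands on the methylene carbon C3, and C1, the neighbour of C3, carries a double bond to O7. On the right-hand side, the dimethylsilyl group stands on O7, and C3 is a methylene end. In both members, the new bond is Si8-O7 and Si8-C3 is lost; C3-C1 rises to a double bond and C1-O7 drops to a single bond. On both sides of each reaction, the varied group stands directly on C1, an atom whose bonds change. C3 and O7 are next to C1, and Si8 is further off.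

Lower means further towards the negative; at 1.0 kcal/mol or less apart, two reaction energies are too close to call; for both members the reaction energy is taken between the reactant and the product, each at its lowest located minimum, right-hand side less left-hand side; structures are not part of the comparison: reactants and products are those of B3LYP-D3(BJ)/def2-SVP, and so are the harmonic frequencies; only the kind of energy changes; level and medium stay B3LYP-D3(BJ)/def2-SVP and the gas phase; free energy is meant at 298.15 K, with each molecule as an ideal gas at 1 atm.

In electronic energy, -14.5 kcal/mol is computed as the reaction energy of the formyl member, -9.5 kcal/mol as that of the hydrogen member; the difference comes to 5.0 kcal/mol, and the lower value belongs to the formyl member.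

In free energy the reaction energy of the formyl member is -13.5 kcal/mol and that of the hydrogen member -8.8 kcal/mol, so that the formyl member lies 4.7 kcal/mol lower.

Subtracting the formyl member's reaction energy from the hydrogen member's gives the energy of a formal exchange: the hydrogen member's reaction forwards, the formyl member's backwards.

Between electronic energy and free energy the shifts in reaction energy are +1.0 kcal/mol for the formyl member, +0.7 kcal/mol for the hydrogen member; the difference between the two changes by 0.3 kcal/mol, from +5.0 kcal/mol to +4.7 kcal/mol.

Within the class (196 counted pairs from 185 reactions), this change of the kind of energy shifts a reaction energy by 0.5 kcal/mol and the difference within a pair by 0.6 kcal/mol, median sizes; in eight pairs out of ten the difference changes by at most 1.2 kcal/mol; a lower member is named in electronic energy in 145 pairs; in free energy that member stays lower in 136, gives way in none, and the call is too close in 9; this pair is part of that count.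

On a further pair from this class, carry the difference in electronic energy over unchanged; eight times out of ten the difference in free energy lies within 1.2 kcal/mol of that; the ranking is kept in 136 of 145 ranked pairs; here the difference is no steadier than a single reaction energy, whose median shift is 0.5 kcal/mol against 0.6 kcal/mol; what is measured is the change of the kind of energy, not the error of the harmonic treatment.

For this pair the rule is off by 0.3 kcal/mol, a miss within the 1.2 kcal/mol that covers eight pairs in ten; the ranking is the same both times: the formyl member lies lower in electronic energy and in free energy.

How often such an estimate holds was counted on some computed cases of the class; for further cases it may hold less often.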